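Start with the groups at the reacting atoms, read from the drawing: `[N-:8]=[N+:4]=[O:5].COC[CH:1]=[C:7](C)C>>COC[C@@H:1]1[O:5][N:4]=[N:8][C:7]1(C)C`. The step drawn here, read from left to right, is a 1,3-dipolar cycloaddition of nitrous oxide to an alkene. At one end of the alkene, C1 carries a hydrogen and a methoxymethyl group, with the ether oxygen one carbon removed from C1. At the other end, C7 carries two methyl groups and no hydrogen. Nitrous oxide is a chain of three atoms: N8 at one end with a formal negative charge, N4 in the middle with a formal positive charge, and O5 at the other end. The two ends of this chain join the two alkene carbons: O5 goes to C1 and N8 goes to C7. Two new bonds form, O5-C1 and N8-C7. C1-C7 drops to a single bond, and O5-N4 drops to a single bond. New in the product is a five-membered ring of C1, O5, N4, N8 and C7, with the formal charges gone from N4 and N8. C1 now bears O5 beside its hydrogen and methoxymethyl group, and is drawn as a stereocentre of one configuration. C7 now bears N8 beside its two methyl groups. Geometries from B3LYP-D3(BJ)/def2-SVP; on them electronic energies in the gas phase, barriers from the separated molecules. From M06-2X/def2-TZVP to ωB97M-V/def2-TZVP this step's barrier goes from 32.2 kcal/mol to 29.3 kcal/mol: by -2.9 kcal/mol. In its class the 284 steps computed alike have a median move of -2.9 kcal/mol; between -3.3 kcal/mol and -2.6 kcal/mol fall eight of ten moves: this step lies inside that span. The ωB97M-V/def2-TZVP barrier of a next step computed alike is estimated from its M06-2X/def2-TZVP barrier by adding the class's median, and 0.4 kcal/mol is the allowance: of the steps counted, eight of ten or more bear that out. The bare distance between this step's two barriers is 2.9 kcal/mol; the sum with the median is 29.3 kcal/mol, 0.0 kcal/mol the distance left: within the allowance. This step is one of the 284 steps counted.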